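`Cl[C:3]#[N+:4][O-:6].CC(=O)[C:9]1=[CH:2]C(=O)C=CC1=O`

Start with the groups as drawn. C9 sits in a six-membered ring and carries an acetyl group, and one of its ring neighbours is a ketone carbon. Its other ring neighbour is C2, joined to it by a ring double bond; C2 carries one hydrogen and is also joined to a ketone carbon. The whole molecule is an acetyl benzoquinone, `CC(=O)[C:9]1=[CH:2]C(=O)C=CC1=O`, with its two ring ketone carbons opposite each other and a second ring double bond between two carbons that each carry a hydrogen. Its partner, `Cl[C:3]#[N+:4][O-:6]`, has four heavy atoms: a chlorine on C3, C3 triple-bonded to N4, and O6 on N4, with a formal positive charge on N4 and a formal negative charge on O6.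

The reaction joins the two ends of the unit C3, N4, O6 to the two carbons of the acetyl-bearing ring double bond. C3-C9 forms, linking the carbon end to the ring carbon with the acetyl group, and O6-C2 forms, linking the oxygen end to the ring carbon with the hydrogen. In the same step, C9-C2 drops to a single bond and C3-N4 drops to a double bond. The formal charges on N4 and O6 are gone in the product, `CC(=O)[C@@:9]12C(=O)C=CC(=O)[C@@H:2]1[O:6][N:4]=[C:3]2Cl`.

That product has two rings sharing C9 and C2: the original six-membered ring and a new five-membered ring made of C3, N4, O6, C2 and C9. The chlorine stays on C3, now a ring atom. The acetyl group stays on C9, which ends up with four carbon neighbours and no hydrogen. C2 keeps its hydrogen and now carries O6. Both ring ketones and the second ring double bond stand unchanged.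

For this reaction's class there is a card, counted over 54 reactions that we computed ourselves; as drawn, each is a 1,3-dipolar cycloaddition of a nitrile oxide to an alkene, and each has a path that joins its two ends; all of them pair a nitrile oxide with a doubly activated cyclic alkene. At ωB97M-V/def2-TZVP//B3LYP-D3(BJ)/def2-SVP in the gas phase, all energies are electronic; a barrier counts from the separated molecules. The card's median barrier is 7.4 kcal/mol, and eight of ten of its barriers lie between 5.1 kcal/mol and 12.6 kcal/mol. With each member left out in turn, the median of the others misses its barrier by 2.3 kcal/mol on the mean and comes within two kcal/mol for 56% of them. Made without this reaction, the estimate is 7.5 kcal/mol. Computed for this reaction itself, the barrier is 4.6 kcal/mol. That lies under the lower end of the span of the card's middle eight tenths. At 2.9 kcal/mol too high, the estimate's miss is larger than the card's mean error of 2.3 kcal/mol. At the saddle point, C3-C9 measures 2.11 Å to 2.24 Å in eight of ten of the card's reactions, 2.16 Å by the card's estimate and 2.28 Å in the calculation; O6-C2 measures 2.20 Å to 2.38 Å in eight of ten of the card's reactions, 2.29 Å by the card's estimate and 2.21 Å in the calculation. The saddle point is early, judged by how far the bond changes have come.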